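On seeing `C/[C:9](=[CH:8]\N)[C@@H:4](C)[CH:1]=O` beside `C[C@:9]1([CH:1]=O)[C@H:8](N)[C@H:4]1C`, the forecaster thought of a formyl carbon that would walk from one carbon to its neighbour while a small ring closes. As drawn, C1 is the aldehyde carbon and sits on C4 in the open chain. In the product it sits on C9, and C4, C8 and C9 make up a ring of three carbons. C4-C1 breaks, C9-C1 forms, C4-C8 forms. The amino group stays on C8 throughout, and the two methyl groups stay on C4 and C9.

What would move the electrons? The forecaster reasoned that the lone pair of the amino group would push density through C8 into C9. It reasoned that C9 could then attack the carbonyl carbon C1, while C8 would become able to take up an electron pair. The pair left on C4 when the formyl group departs was expected to be caught by C8, and that capture should close the ring. The carbonyl oxygen was expected to help by accepting charge while C1 is in transit.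

How high should the climb be? The forecaster argued that a saturated carbon-carbon bond would have to break with no leaving group and no surrounding medium to help. It reasoned that a three-membered ring built from an open chain should leave the product above the reactant by a clear margin. A large barrier was therefore expected.

Where on the path should the saddle point lie? The forecaster inferred that a transition state on the way to a product of greater energy should look like that product. It pictured the ring bond from C4 to C8 as already rather short, and it pictured the bond from C4 to C1 as stretched a long way but still present. The forecaster concluded that the transition state would be late.

Now to the calculation, beginning with the geometry of the saddle point, where the reacting atoms C1, C4, C8 and C9 form a ring of four atoms. The ring-closing contact comes out with C4-C8 measuring 2.32 Å at the transition state. The forecast of 1.85 Å for C4-C8 came out 0.47 Å too short.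

The next question is how far the formyl carbon has left its old partner. The optimised structure has C4-C1 measuring 1.52 Å at the reactant end of the path and C4-C1 measuring 1.84 Å at the transition state. For this departing bond, the forecast of 2.15 Å for C4-C1 came out 0.31 Å too long.

What of the third bond, the one that receives the formyl carbon? The saddle point shows C9-C1 measuring 1.50 Å, set against C9-C1 measuring 1.49 Å at the product end of the path. In the motion that carries the molecule over the top, with a single imaginary frequency of 470i cm-1, C4-C1 makes up 93% of the stretching of the three forming and breaking bonds in the imaginary mode.

How far have the bonds come when counted by bond order? A word on the measure is needed here: the charges are IAO charges and the bond orders are of Wiberg's kind, in the IAO basis, at B3LYP-D3(BJ)/def2-SVP. By that measure C9-C1 has made 87% of its change in bond order at the transition state, and C4-C1 has made 46% of its change in bond order. For the ring closure, C4-C8 has made 29% of its change in bond order. Over the whole set, the three forming and breaking bonds have made 54% of their change in bond order on average. As to the position of the saddle point on the path, the blind forecast that the transition state would be late does not hold: the saddle point is central.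

What remains is the height of the climb. The convention for the energies is this: barriers are counted from the minimum at the reactant end of the path; unless something else is named they are given in electronic energy, in the gas phase, at ωB97M-V/def2-TZVP//B3LYP-D3(BJ)/def2-SVP. The two ends of the path are separated by a reaction energy of 4.9 kcal/mol in electronic energy between the minima at the two ends of the path at ωB97M-V/def2-TZVP//B3LYP-D3(BJ)/def2-SVP in the gas phase. The calculation finds a 63.7 kcal/mol barrier in electronic energy above the minimum at the reactant end of the path at ωB97M-V/def2-TZVP//B3LYP-D3(BJ)/def2-SVP in the gas phase. On the energy, the blind forecast of 55.0 kcal/mol for the barrier in electronic energy above the minimum at the reactant end of the path at ωB97M-V/def2-TZVP//B3LYP-D3(BJ)/def2-SVP in the gas phase came out 8.7 kcal/mol too low.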